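Start with the groups on the reacting atoms in `FC(F)[C:6]#[N+:4][CH2-:8].[CH2:9]=[O:3]>>FC(F)[C:6]1=[N:4][CH2:8][O:3][CH2:9]1`. C6 carries a difluoromethyl group, with two fluorines and one hydrogen on its carbon, and on its other side C6 is bonded to N4. N4 bears the formal positive charge and links C6 to C8. C8 is a methylene end, with two hydrogens and the formal negative charge. So you have a chain of three atoms, C6, N4 and C8, with the difluoromethyl group at one end of it and only hydrogens at the other. The other molecule is `[CH2:9]=[O:3]`: C9 carries two hydrogens and is double-bonded to O3, and neither atom holds any further group.

Now read the product, `FC(F)[C:6]1=[N:4][CH2:8][O:3][CH2:9]1`. It is a ring of five atoms. Compare the two sides atom by atom and you can pick out what is new. C6-C9 forms, and C8-O3 forms. C9-O3 drops to a single bond, and C6-N4 drops from a triple to a double bond. The ring runs from C6 through N4, C8, O3 and C9 back to C6, and the difluoromethyl group stays on C6 as a side group. C8 and C9 each keep their two hydrogens and stand as methylene groups in the ring, with O3 between them. The product as drawn has no formal charges, and N4 still stands between C6 and C8.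

As drawn, from left to right, this step is a 1,3-dipolar cycloaddition of a nitrile ylide to a carbonyl group.

You need two conventions before you follow the path. First, unless the sentence names something else, read every energy as electronic energy at B3LYP-D3(BJ)/def2-SVP in the gas phase and every barrier as measured from the complex of the two partners. Second, by bond order is meant the Wiberg bond order in the IAO basis.

Along the path the bonds change in one stage. Now keep your eye on two pairs of atoms, C6 with C9 and C8 with O3, where the new bonds form. Once 2% of the stretch of the path in which the bonds change lies behind, the electronic energy at B3LYP-D3(BJ)/def2-SVP in the gas phase has come to 1.3 kcal/mol above the complex of the two partners; C6-C9 measures 2.47 Å (bond order 0.14), C8-O3 measures 2.83 Å (0.05).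

Where does the transition state lie? The transition state is reached at 39% of the stretch of the path in which the bonds change.

How high does it stand? The calculation gives a barrier of 3.7 kcal/mol at B3LYP-D3(BJ)/def2-SVP in the gas phase, in electronic energy, above the complex of the two partners, beside a barrier of 4.9 kcal/mol at ωB97M-V/def2-TZVP//B3LYP-D3(BJ)/def2-SVP in the gas phase, in electronic energy, above the complex of the two partners.

Is this transition state early or late? Early or late is judged here by the bond orders: on average the two forming bonds have come 24% of their way at the transition state (early under 40%, late over 60%), which makes it early; the place on the way, in per cent of the stretch, is a second measure.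

Now look once more at C6-C9 and C8-O3. Once 52% of the stretch of the path in which the bonds change lies behind, the electronic energy at B3LYP-D3(BJ)/def2-SVP in the gas phase has come to 2.2 kcal/mol above the complex of the two partners; C6-C9 measures 1.98 Å (bond order 0.53), C8-O3 measures 2.27 Å (0.29).

From the point at 52% of that stretch the energy has 58.0 kcal/mol yet to fall to the minimum at the product end of the path. The step has a -55.8 kcal/mol reaction energy at B3LYP-D3(BJ)/def2-SVP in the gas phase, in electronic energy, between the minima at the two ends of the path.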